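`Fc1ccccc1[C:6]#[N+:8][O-:3].CC/[CH:5]=[CH:1]/C=O`

Let us put the bond changes on the board. C6-C1 forms and O3-C5 forms; those are the two new bonds. C1-C5, drawn double in the enal, drops to a single bond. C6-N8, drawn triple in the nitrile oxide, ends as a double bond in the product.

Now the two molecules. The nitrile oxide is `Fc1ccccc1[C:6]#[N+:8][O-:3]`: C6 carries the fluorophenyl ring, N8 bears the formal positive charge, and O3 bears the formal negative charge at the end of the chain. The enal is `CC/[CH:5]=[CH:1]/C=O`: C1 carries the aldehyde group and C5 carries the ethyl group. The product is `CC[C@@H:5]1[O:3][N:8]=[C:6](c2ccccc2F)[C@H:1]1C=O`. In it we walk round from C5 to O3, N8, C6, C1 and back to C5, so a ring of five atoms has closed, with the aldehyde group still on C1 and the ethyl group still on C5.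

What do we want to know? How many stages does the path have? Where along it does the transition state lie, and how high? And how do the two new bonds stand relative to each other at the top?

We need conventions for this. On the bonding side, charges are IAO charges and bond orders are Wiberg bond orders in the IAO basis. On the energy side, what follows is electronic energy at B3LYP-D3(BJ)/def2-SVP in the gas phase wherever nothing else is named, with each barrier counted from the complex of the two partners.

We begin at the reactant end and look at the two gaps, carbon to carbon and oxygen to carbon. In the calculation, at 3% of the stretch of the path in which the bonds change the electronic energy at B3LYP-D3(BJ)/def2-SVP in the gas phase is 8.6 kcal/mol above the complex of the two partners, with C6-C1 at 2.63 Å (bond order 0.05), O3-C5 at 2.50 Å (0.07).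

Next we ask about the shape of the profile between here and the product. The calculation finds that the path has a single stage. That leaves one saddle point to locate, and the transition state lies at 41% of the stretch of the path in which the bonds change. The reacting atoms there form a ring of five atoms. As to its character, judged by how far the bond changes have come, the transition state is early. For the two new bonds, O3-C5 and C6-C1 are about equally far along at the transition state.

How high is the top? The computed path has a barrier in electronic energy above the complex of the two partners at B3LYP-D3(BJ)/def2-SVP in the gas phase that comes to 15.6 kcal/mol. On the same geometry we also have a barrier in electronic energy above the complex of the two partners at ωB97M-V/def2-TZVP//B3LYP-D3(BJ)/def2-SVP in the gas phase that comes to 17.5 kcal/mol.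

Now we go past the top and ask where each new bond reaches the midpoint of its change. For the carbon-carbon contact, C6-C1 is half changed at 55% of the stretch of the path in which the bonds change. For the oxygen-carbon contact, O3-C5 is half changed at 56% of that stretch.

One more stop, on the product side of those midpoints. Here we look again at the same two distances and their bond orders, and at where the energy stands against the complex. The optimised path shows that at 74% of the stretch of the path in which the bonds change the electronic energy at B3LYP-D3(BJ)/def2-SVP in the gas phase is 1.9 kcal/mol above the complex of the two partners, with C6-C1 at 1.86 Å (bond order 0.74), O3-C5 at 1.83 Å (0.65).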